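`C[C:7]#[C:9]C.FC(F)[S:2][OH:4]`

Each carbon of the triple bond, C7 and C9, carries one methyl group. On the other molecule, the sulfur S2 carries a difluoromethyl group and the oxygen O4, and O4 carries the hydrogen H4. The reaction as drawn is `C[C:7]#[C:9]C.FC(F)[S:2][OH:4]>>C/[CH:7]=[C:9](\C)[S@:2](C(F)F)=[O:4]`. The step drawn here, read from left to right, is a syn addition of a sulfenic acid to an alkyne over five centres, giving the vinyl sulfoxide.

Which bonds must change? Two bonds form, C7-H4 and C9-S2, and O4-H4 breaks. C7-C9 is drawn triple on the left and double on the right. S2 and O4 stay joined on both sides, by a bond drawn single on the left and double on the right, and the hydrogen has moved from oxygen to carbon.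

How high is the saddle point of this step, and what is the reaction energy? The saddle point and the minima on both sides were optimised at B3LYP-D3(BJ)/def2-SVP, and every other level in this text is a single point on those structures. Here the level is B3LYP-D3(BJ)/def2-SVP in the gas phase, energies are told in electronic energy and a barrier is measured from the separated molecules, save where something else is named. The calculation finds a barrier of 11.9 kcal/mol in electronic energy above the separated molecules at B3LYP-D3(BJ)/def2-SVP in the gas phase. For the two sides of the step it has a reaction energy that comes to -20.5 kcal/mol in electronic energy between the separate, relaxed molecules of the two sides at B3LYP-D3(BJ)/def2-SVP in the gas phase.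

What does PBE0-D3(BJ)/def2-SVP make of the same structures? This level yields a barrier of 10.2 kcal/mol in electronic energy above the separated molecules at PBE0-D3(BJ)/def2-SVP//B3LYP-D3(BJ)/def2-SVP in the gas phase. Its figure for the two sides is a reaction energy that comes to -24.4 kcal/mol in electronic energy between the separate, relaxed molecules of the two sides at PBE0-D3(BJ)/def2-SVP//B3LYP-D3(BJ)/def2-SVP in the gas phase. Set against B3LYP-D3(BJ)/def2-SVP, PBE0-D3(BJ)/def2-SVP//B3LYP-D3(BJ)/def2-SVP lowers the barrier, counted from the separated molecules, by 1.7 kcal/mol; both barriers are in electronic energy in the gas phase.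

Next the basis set changes: what comes from PBE0-D3(BJ)/def2-TZVP? Here the step has a barrier of 11.9 kcal/mol in electronic energy above the separated molecules at PBE0-D3(BJ)/def2-TZVP//B3LYP-D3(BJ)/def2-SVP in the gas phase. The two sides stand at a reaction energy that comes to -30.1 kcal/mol in electronic energy between the separate, relaxed molecules of the two sides at PBE0-D3(BJ)/def2-TZVP//B3LYP-D3(BJ)/def2-SVP in the gas phase. Set against B3LYP-D3(BJ)/def2-SVP, PBE0-D3(BJ)/def2-TZVP//B3LYP-D3(BJ)/def2-SVP moves the barrier, counted from the separated molecules, by 0.0 kcal/mol: the two values count as about the same; both barriers are in electronic energy in the gas phase.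

What about M06-2X/def2-TZVP, on the same structures? This level yields a barrier of 20.3 kcal/mol in electronic energy above the separated molecules at M06-2X/def2-TZVP//B3LYP-D3(BJ)/def2-SVP in the gas phase. The two sides now stand at a reaction energy that comes to -20.9 kcal/mol in electronic energy between the separate, relaxed molecules of the two sides at M06-2X/def2-TZVP//B3LYP-D3(BJ)/def2-SVP in the gas phase. Set against B3LYP-D3(BJ)/def2-SVP, M06-2X/def2-TZVP//B3LYP-D3(BJ)/def2-SVP raises the barrier, counted from the separated molecules, by 8.4 kcal/mol; both barriers are in electronic energy in the gas phase.

Two levels remain, and ωB97X-D/def2-TZVP comes next. What does it give for this saddle point? The step has a barrier of 18.9 kcal/mol in electronic energy above the separated molecules at ωB97X-D/def2-TZVP//B3LYP-D3(BJ)/def2-SVP in the gas phase. Its two sides stand at a reaction energy that comes to -25.3 kcal/mol in electronic energy between the separate, relaxed molecules of the two sides at ωB97X-D/def2-TZVP//B3LYP-D3(BJ)/def2-SVP in the gas phase. Set against B3LYP-D3(BJ)/def2-SVP, ωB97X-D/def2-TZVP//B3LYP-D3(BJ)/def2-SVP raises the barrier, counted from the separated molecules, by 7.0 kcal/mol; both barriers are in electronic energy in the gas phase.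

And the remaining level, ωB97M-V/def2-TZVP? Here the calculation has a barrier of 19.0 kcal/mol in electronic energy above the separated molecules at ωB97M-V/def2-TZVP//B3LYP-D3(BJ)/def2-SVP in the gas phase. For the two sides there is a reaction energy that comes to -24.1 kcal/mol in electronic energy between the separate, relaxed molecules of the two sides at ωB97M-V/def2-TZVP//B3LYP-D3(BJ)/def2-SVP in the gas phase. Set against B3LYP-D3(BJ)/def2-SVP, ωB97M-V/def2-TZVP//B3LYP-D3(BJ)/def2-SVP raises the barrier, counted from the separated molecules, by 7.1 kcal/mol; both barriers are in electronic energy in the gas phase.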